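`Cl[C:1]1=[CH:4][CH:5]=[CH:8]C1.C[CH:3]=[O:9]`

Two bonds have to be made: C1-C3 forms between the chlorine-bearing carbon of the diene and the carbonyl carbon, and C8-O9 forms between the other diene terminus and the carbonyl oxygen. Along with them C1-C4 and C5-C8 each drop to a single bond, C4-C5 rises to a double bond, and C3-O9 drops to a single bond. The reacting atoms form a ring of six atoms at the saddle point, endo in both members.

The diene is `Cl[C:1]1=[CH:4][CH:5]=[CH:8]C1` in both reactions. What is changed is the aldehyde: `C[CH:3]=[O:9]` in the methyl member, `[O:9]=[CH:3]C(F)(F)F` in the trifluoromethyl member. The varied group stands on C3, an atom that itself gains a bond, and it is one atom removed from O9.

What has to be known? How high is each barrier? How far has each new bond come at each saddle point? How evenly do the bonds change? Where does each step end?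

The barrier needs a convention: energies are given in electronic energy at ωB97M-V/def2-TZVP//B3LYP-D3(BJ)/def2-SVP in the gas phase, unless something else is named, and a barrier is counted from the separated molecules. With that settled, from the methyl member to the trifluoromethyl member the barrier in electronic energy above the separated molecules at ωB97M-V/def2-TZVP//B3LYP-D3(BJ)/def2-SVP in the gas phase goes down by 8.1 kcal/mol, from 20.5 kcal/mol to 12.4 kcal/mol.

Now the saddle points, and again a definition is needed: the bond orders are of Wiberg's kind, in the IAO basis, at B3LYP-D3(BJ)/def2-SVP. The group stands on C3. The bond to ask about next is C1-C3. How far has it come in each member, and how far have the two forming bonds come on average? According to the computed bond orders, the two members are about the same in the mean share of their change in bond order that the two forming bonds have made and the share of its change in bond order that C1-C3 has made, all at the transition state. As for the place on the path, the transition state is central in both members.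

The other new bond ends at O9, the neighbour of C3. What share of its change has it made? For this bond the share of its change in bond order that C8-O9 has made at the transition state of the methyl member, 40%, is larger than that at the transition state of the trifluoromethyl member, 34%.

How evenly do the six bonds change? On that measure the synchronicity at the transition state of the methyl member, 0.88, is larger than that at the transition state of the trifluoromethyl member, 0.81.

Where does each step end? In the calculation the reaction energy in electronic energy between the separate, relaxed molecules of the two sides at ωB97M-V/def2-TZVP//B3LYP-D3(BJ)/def2-SVP in the gas phase for the trifluoromethyl member, -18.5 kcal/mol, is lower than that for the methyl member, -12.3 kcal/mol.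

One question is left for a sceptic: what do the barriers look like when the energy is taken at the level of the geometries themselves? There the barrier in electronic energy above the separated molecules at B3LYP-D3(BJ)/def2-SVP in the gas phase for the methyl member, 16.8 kcal/mol, is higher than that for the trifluoromethyl member, 8.0 kcal/mol.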